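The forecaster judged the alkene to be the decisive partner in `COc1ccc([N:6]=[N+:3]=[N-:7])cc1.N#C[C:4](C#N)=[CH2:5]>>COc1ccc([N:6]2[N:3]=[N:7][C:4](C#N)(C#N)[CH2:5]2)cc1`. As drawn, from left to right, this step is a 1,3-dipolar cycloaddition of an azide to an alkene. Partner A is `COc1ccc([N:6]=[N+:3]=[N-:7])cc1`, which bears N3, N6 and N7, and partner B is `[CH2:5]=[C:4](C#N)C#N`, which bears C4 and C5.

What do the structures show? C4 carries two cyano groups, and C5 is a methylene end joined to C4 by a double bond. N6 carries the aryl ring, whose methoxy group stands para to it. N7 is the terminal nitrogen of the azide chain, with N3 in the middle. The new bonds are N6-C5 and N7-C4, and they close a five-membered ring of N3, N6, N7, C4 and C5. C5-C4 drops to a single bond, and so does N3-N6.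

What would each end of these new bonds bring? The forecaster reasoned that the two cyano groups on C4 would make partner B extremely electron-poor. It expected C5 to be the electrophilic end, with negative charge settling on C4 and spreading over both cyano groups. The para methoxy group was thought to push electron density through the ring onto N6. The forecaster concluded that the main contact should run from N6 toward C5, where the filled orbital of the azide would reach the alkene.

How long would the two contacts be at the transition state? The forecaster expected N6-C5 to be the shorter of the two. N7-C4 should be clearly longer, since the terminal nitrogen would have to reach a carbon carrying incipient negative charge. The forecaster guessed a length for each contact on that footing.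

How high would the climb from the complex be? The forecaster reasoned that the electronic match between the methoxy-bearing azide and the doubly cyano-substituted alkene would be very good. It expected that match to keep the barrier down, and it guessed a figure on that ground.

What would the transition state look like? The forecaster reasoned that only one bond would be starting to form at that point, and that both partners would still be recognisable. It concluded that the transition state should lie early on the path.

Now the calculation. The setting, unless another is named: free energy (low modes after Grimme, 1 atm), ωB97M-V/def2-TZVP//B3LYP-D3(BJ)/def2-SVP, the gas phase, with a barrier measured from the complex of the two partners. The path runs in one stage.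

The energy of the climb comes next. An opening figure is a barrier of 9.4 kcal/mol at B3LYP-D3(BJ)/def2-SVP in the gas phase, in electronic energy, above the separated molecules. The figure that answers the question is a barrier of 20.7 kcal/mol at ωB97M-V/def2-TZVP//B3LYP-D3(BJ)/def2-SVP in the gas phase, in free energy (low modes after Grimme, 1 atm), above the complex of the two partners. The blind forecast of 12.0 kcal/mol for the barrier in free energy (low modes after Grimme, 1 atm) above the complex of the two partners at ωB97M-V/def2-TZVP//B3LYP-D3(BJ)/def2-SVP in the gas phase was 8.7 kcal/mol too low. For the step as a whole, the calculation has a -11.2 kcal/mol reaction energy at ωB97M-V/def2-TZVP//B3LYP-D3(BJ)/def2-SVP in the gas phase, in free energy (low modes after Grimme, 1 atm), between the minima at the two ends of the path.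

What does the saddle point cost each partner in shape? The electronic distortion energy of partner B at B3LYP-D3(BJ)/def2-SVP in the gas phase, 8.9 kcal/mol, is smaller than that of partner A, 17.2 kcal/mol. The contact itself contributes an electronic interaction energy of -16.8 kcal/mol between the two distorted partners at the transition state at B3LYP-D3(BJ)/def2-SVP in the gas phase.

Turn now to N6-C5. The finished ring has N6-C5 measuring 1.46 Å at the product end of the path; the optimised saddle point has N6-C5 measuring 1.91 Å at the transition state. The forecast of 2.05 Å for N6-C5 was 0.14 Å too long, which counts as a hit.

The other new bond is N7-C4. The finished ring has N7-C4 measuring 1.54 Å at the product end of the path; the saddle point has N7-C4 measuring 2.38 Å at the transition state. The forecast of 2.60 Å for N7-C4 was 0.22 Å too long.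

How far have the bonds come at the saddle point? Charges are IAO charges and bond orders are Wiberg bond orders in the IAO basis, at B3LYP-D3(BJ)/def2-SVP. The two new bonds show a bond order of 0.47 for N6-C5 at the transition state and a bond order of 0.24 for N7-C4. N6-C5 stands at 48% of its change in bond order, and N7-C4 stands at 26% of its change in bond order. Inside partner B the calculation has a bond order of 1.37 for C5-C4, and inside partner A it has a bond order of 2.20 for N3-N7.

What of the charge between the two molecules? Partner A has given up 0.17 e of charge at the transition state, and partner B has taken up 0.17 e of charge at the transition state.

One question remains: the place of the saddle point on the path. The two forming bonds have made 37% of their change in bond order on average at the transition state. The blind forecast that the transition state would be early holds: this is an early transition state.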